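You have one step on the board today: `CCC(=O)c1cn[c:9]([N:3]=[N+:8]=[N-:4])[n:7]c1>>CCC(=O)c1cn[c:9]2[n:3][n:8][n:4][n:7]2c1`. The step drawn here, read from left to right, is an azide-tetrazole ring closure. Which bonds have to be made and broken? One bond forms, N7-N4, and no bond breaks as drawn. What are these two atoms in the reactant? The reactant is a six-membered ring holding two nitrogen atoms, N7 and an unlabelled one, with C9 between them. C9 carries the azide chain: N3 is bonded to C9, N8 bears the formal plus charge, and N4, at the end of the chain, bears the formal minus charge. Opposite C9 in the ring, a ring carbon carries a propanoyl group. And the product? N4 is now bonded to the ring nitrogen N7, and C9, N3, N8, N4 and N7 make up a five-membered ring fused to the six-membered one, the two rings sharing C9 and N7. The product is drawn with no formal charges. N7 has three neighbours in the product: C9, N4 and a ring carbon. C9-N3, a single bond in the reactant, gains double-bond character in the product. N8-N4, drawn double in the reactant, is a bond of the new ring in the product.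

Both levels are run on one set of geometries, from B3LYP-D3(BJ)/def2-SVP; each reaction energy is taken between the reactant and the product, each at its lowest located minimum; all energies are electronic energies in the gas phase. The reaction energy of this step is 7.8 kcal/mol at B3LYP/def2-SVP, 6.9 kcal/mol at B3LYP-D3(BJ)/def2-SVP; the shift is -0.9 kcal/mol. For this class (401 counted steps), shifts run from -1.2 kcal/mol to -0.3 kcal/mol in eight cases of ten, with a median of -0.8 kcal/mol; among those counted, this step lies inside that span. On a further step of the class, the estimate of the reaction energy at B3LYP-D3(BJ)/def2-SVP is the value at B3LYP/def2-SVP less 0.8 kcal/mol; the margin is 0.5 kcal/mol (how far the span above reaches from its median); such a margin covers the move from one level to the other and says nothing of the error left at the second. This step by the rule: 7.8 kcal/mol less 0.8 kcal/mol comes to 7.0 kcal/mol, where B3LYP-D3(BJ)/def2-SVP gives 6.9 kcal/mol; 0.1 kcal/mol apart, inside the margin.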